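Two bonds have to be made in `C[N+:6](=[CH2:4])[N-:2]C(=O)C(F)(F)F.Fc1cccc([C:1]#[CH:5])c1>>C[N:6]1[CH2:4][CH:5]=[C:1](c2cccc(F)c2)[N:2]1C(=O)C(F)(F)F`: C4-C5 and N2-C1. Nothing is severed outright: C4-N6 drops to a single bond, and C5-C1 passes from a triple bond to a double bond. The step drawn here, read from left to right, is a 1,3-dipolar cycloaddition of an azomethine imine to an alkyne. One molecule, `[CH2:4]=[N+:6](C)[N-:2]C(=O)C(F)(F)F`, supplies a three-atom chain running from C4 through N6 to N2. C4 is a methylene carbon, doubly bonded to N6. N6 carries the formal positive charge and a methyl group. N2, singly bonded to N6, carries the formal negative charge and a trifluoroacetyl group, attached through its carbonyl carbon. The other molecule, `[CH:5]#[C:1]c1cccc(F)c1`, is an aryl alkyne whose triple bond joins C1 and C5. C5 is the terminal carbon and bears one hydrogen. C1 bears a benzene ring with a fluorine atom meta to the point of attachment. The drawing pairs the ends of the chain with the alkyne carbons in one specific orientation: the methylene carbon C4 attaches to the hydrogen-bearing C5, and the anionic nitrogen N2 attaches to the aryl-bearing C1. The product holds a new five-membered ring made up of N6, C4, C5, C1 and N2, in which both nitrogens are neutral, C4 is a saturated methylene carbon, and C5 and C1 are the two alkene carbons. On geometries from B3LYP-D3(BJ)/def2-SVP throughout: electronic energies in the gas phase, with barriers from the separated molecules. 4.7 kcal/mol at B3LYP-D3(BJ)/def2-SVP, 12.3 kcal/mol at ωB97M-V/def2-TZVP: this step's barrier moves by +7.6 kcal/mol between the two. For that change the class's median is +5.2 kcal/mol over 392 steps computed alike; eight of ten lie between +4.0 kcal/mol and +6.7 kcal/mol; this step lies over the upper end of that span. The barrier at ωB97M-V/def2-TZVP of a next step computed alike is estimated by its barrier at B3LYP-D3(BJ)/def2-SVP with the class's median added, give or take 1.5 kcal/mol: eight of ten or more of the counted steps lay inside. If nothing is added, this step's barrier at B3LYP-D3(BJ)/def2-SVP is 7.6 kcal/mol off the one at ωB97M-V/def2-TZVP; with the median added the sum reads 9.9 kcal/mol and misses by 2.4 kcal/mol: outside the allowance. This step is itself among the 392 steps counted.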